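`O=C[C@@H:5]([O:6][CH:4]=[CH2:8])[CH:9]=[CH2:1]`

Let me start with the bonds. C8-C1 has to form. O6-C5 has to break. I write down the starting structure, `O=C[C@@H:5]([O:6][CH:4]=[CH2:8])[CH:9]=[CH2:1]`, and walk along the chain. C8 is double-bonded to C4, C4 is joined to O6, O6 to C5, C5 to C9, and C9 is double-bonded to C1. That makes six atoms in a row, with C8 and C1 at its two ends. C5 also carries an aldehyde group, and that group stays on as a spectator in the drawing. Four more bonds change. C4-O6 rises to a double bond. C5-C9 rises to a double bond. C8-C4 drops to a single bond. C9-C1 drops to a single bond. I write the whole change as `O=C[C@@H:5]([O:6][CH:4]=[CH2:8])[CH:9]=[CH2:1]>>O=C/[CH:5]=[CH:9]/[CH2:1][CH2:8][CH:4]=[O:6]`.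

Now the fork. All four paths change these same bonds. What separates them is their names. The ring of six atoms at the transition state is a chair on two paths and a boat on the other two. The new alkene comes out as E on two paths, `O=C/C=C/CCC=O`, and as Z on the other two, `O=C/C=C\CCC=O`. That gives me the chair E-alkene, chair Z-alkene, boat E-alkene and boat Z-alkene paths. Three things are open. How far has each path come at its transition state? How high is each barrier? Which of the two bonds has moved further on each path?

I fix my terms for bond change and charge: the bond orders are of Wiberg's kind, in the IAO basis and the charges are IAO charges, at B3LYP-D3(BJ)/def2-SVP. I follow the chair E-alkene path to its saddle point. There, the two forming and breaking bonds have made 39% of their change in bond order on average at the transition state of the chair E-alkene path. The charges I note are -0.42 e on O6 and -0.31 e on C8. Next comes the chair Z-alkene path. Here, the two forming and breaking bonds have made 39% of their change in bond order on average at the transition state of the chair Z-alkene path. I note -0.40 e on O6 and -0.30 e on C8. I turn to the boat E-alkene path. At its saddle point, the two forming and breaking bonds have made 42% of their change in bond order on average at the transition state of the boat E-alkene path. I note -0.42 e on O6 and -0.32 e on C8. Then the boat Z-alkene path. Here, the two forming and breaking bonds have made 41% of their change in bond order on average at the transition state of the boat Z-alkene path. I note -0.42 e on O6 and -0.31 e on C8.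

Now the heights. Barriers are counted from the reactant at its lowest located minimum; unless something else is named they are given in electronic energy, in the gas phase, at ωB97M-V/def2-TZVP//B3LYP-D3(BJ)/def2-SVP. For the four paths, in rising order of the barrier in electronic energy above the reactant at its lowest located minimum at ωB97M-V/def2-TZVP//B3LYP-D3(BJ)/def2-SVP in the gas phase: the chair Z-alkene path, 29.7 kcal/mol; the chair E-alkene path, 31.4 kcal/mol; the boat Z-alkene path, 35.3 kcal/mol, and the boat E-alkene path, 35.6 kcal/mol, about the same. The calculation spans a range of 5.9 kcal/mol between the lowest and the highest value of the barrier in electronic energy above the reactant at its lowest located minimum at ωB97M-V/def2-TZVP//B3LYP-D3(BJ)/def2-SVP in the gas phase in the series.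

I take the two chairs. Between them, the chair Z-alkene path is favoured over the chair E-alkene path, of the paths computed. In numbers, the barrier in electronic energy above the reactant at its lowest located minimum at ωB97M-V/def2-TZVP//B3LYP-D3(BJ)/def2-SVP in the gas phase of the chair E-alkene path lies 1.7 kcal/mol above that of the chair Z-alkene path. I take chair and boat on the Z-alkene side. There, the barrier in electronic energy above the reactant at its lowest located minimum at ωB97M-V/def2-TZVP//B3LYP-D3(BJ)/def2-SVP in the gas phase of the boat Z-alkene path lies 5.6 kcal/mol above that of the chair Z-alkene path.

In what do the transition states differ? One question at a time. How evenly do the two bonds move? In the calculation, in rising order of the synchronicity at the transition state: the boat E-alkene path, 0.53, and the boat Z-alkene path, 0.53, about the same; the chair E-alkene path, 0.62, and the chair Z-alkene path, 0.63, about the same. Which of the two bonds has moved further? At the transition state of the chair E-alkene path, C8-C1 is less advanced than O6-C5. I ask the same of the chair Z-alkene path: O6-C5 is further along than C8-C1 at the transition state of the chair Z-alkene path. Then the boats: O6-C5 is further along than C8-C1 at the transition state of the boat E-alkene path, and O6-C5 is further along than C8-C1 at the transition state of the boat Z-alkene path. Where does each transition state stand on its path? For the chairs, the transition state of the chair E-alkene path is early and the transition state of the chair Z-alkene path is early. For the boats, the transition state of the boat E-alkene path is central and the transition state of the boat Z-alkene path is central.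

Now the product side. Between the two sides, in rising order of the reaction energy in electronic energy between the separate, relaxed molecules of the two sides at ωB97M-V/def2-TZVP//B3LYP-D3(BJ)/def2-SVP in the gas phase: the boat E-alkene path, -23.6 kcal/mol, and the chair E-alkene path, -23.6 kcal/mol, about the same; the boat Z-alkene path, -21.8 kcal/mol, and the chair Z-alkene path, -21.8 kcal/mol, about the same. Does the reaction energy go along with the barrier here?

Among the four paths, in two of the three pairs that differ in both, the lower barrier in electronic energy above the reactant at its lowest located minimum at ωB97M-V/def2-TZVP//B3LYP-D3(BJ)/def2-SVP in the gas phase goes with the higher reaction energy between the separate, relaxed molecules of the two sides, in the other one with the lower: the two do not go one way together; in two further pairs the barrier differs though the reaction energy does not.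

One last look at the four paths, with the method that gave the geometries. The chair E-alkene path has a 24.5 kcal/mol barrier in electronic energy above the reactant at its lowest located minimum at B3LYP-D3(BJ)/def2-SVP in the gas phase on the chair E-alkene path. The chair Z-alkene path has a 22.2 kcal/mol barrier in electronic energy above the reactant at its lowest located minimum at B3LYP-D3(BJ)/def2-SVP in the gas phase on the chair Z-alkene path. The boat E-alkene path has a 26.6 kcal/mol barrier in electronic energy above the reactant at its lowest located minimum at B3LYP-D3(BJ)/def2-SVP in the gas phase on the boat E-alkene path. The boat Z-alkene path has a 26.2 kcal/mol barrier in electronic energy above the reactant at its lowest located minimum at B3LYP-D3(BJ)/def2-SVP in the gas phase on the boat Z-alkene path.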